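`CO[c:5]1[cH:4][cH:8]o[cH:3]1.C1COC([CH:2]=[O:7])O1`

Take nothing on trust, and begin with what the drawing can answer. The five-membered ring `CO[c:5]1[cH:4][cH:8]o[cH:3]1` carries a methoxy group on C5. C3 stands next to C5, C4 stands between C5 and C8, and the ring oxygen joins C3 to C8. This ring meets an aldehyde, whose carbonyl carbon is C2 and whose carbonyl oxygen is O7. For the 1,3-dioxolan-2-yl member the change as drawn is `CO[c:5]1[cH:4][cH:8]o[cH:3]1.C1COC([CH:2]=[O:7])O1>>CO[C:5]1=[CH:4][C@H:8]2O[C@@H:3]1[O:7][C@@H:2]2C1OCCO1`.

Which bonds have to change? Two bonds form: C8-C2 and C3-O7. At the transition state C8, C4, C5, C3, O7 and C2 make a ring of six atoms. In the product C4-C5 rises to a double bond and C2-O7 drops to a single bond.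

What differs from member to member is the group on C2, right beside a reacting atom. In `[O:7]=[CH:2]C1OCCO1` and `[O:7]=[CH:2]c1ncco1` that group is a five-membered ring. The atom bonded to C2 carries two ring oxygens in the 1,3-dioxolan-2-yl group, and a ring oxygen and a ring nitrogen in the oxazol-2-yl group. In `CC(=O)OC[CH:2]=[O:7]` and `[O:7]=[CH:2]C(F)F` the group is an open chain. The acetoxymethyl group puts a methylene on C2, with the ester oxygen on that methylene. The difluoromethyl group puts two fluorines on the atom bonded to C2.

Can the drawing alone rank the barriers? The forecaster reasoned that a group pulling electrons away from C2 should lower the barrier. The forecaster expected that the two fluorines of the difluoromethyl group would give the lowest barrier. The forecaster thought that the oxazol-2-yl ring would pull through induction and conjugation and that it should come second. The forecaster judged that the ester oxygen of the acetoxymethyl group would pull weakly and that this member should come third. The forecaster expected that the 1,3-dioxolan-2-yl group would pull about as weakly and would get in the way of the new C8-C2 bond, and that it would have the highest barrier of the four.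

Only a calculation can test that sequence, and its terms come first: unless something else is named, barriers are counted from the separated molecules and given in electronic energy, in the gas phase, at ωB97M-V/def2-TZVP//B3LYP-D3(BJ)/def2-SVP. The members are compared by their exo transition states, and the endo ones are left out. The blind forecast that the barriers would rise in the order the difluoromethyl member, the oxazol-2-yl member, the acetoxymethyl member and the 1,3-dioxolan-2-yl member does not hold: in rising order of the barrier in electronic energy above the separated molecules at ωB97M-V/def2-TZVP//B3LYP-D3(BJ)/def2-SVP in the gas phase: the difluoromethyl member, 17.3 kcal/mol; the 1,3-dioxolan-2-yl member, 20.5 kcal/mol; the oxazol-2-yl member, 21.6 kcal/mol; the acetoxymethyl member, 23.3 kcal/mol.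

How much room do these numbers have between them? The four members span a range of 6.0 kcal/mol between the lowest and the highest value of the barrier in electronic energy above the separated molecules at ωB97M-V/def2-TZVP//B3LYP-D3(BJ)/def2-SVP in the gas phase in the series. A second functional, the one used for the geometries, gives a range of 6.8 kcal/mol between the lowest and the highest value of the barrier in electronic energy above the separated molecules at B3LYP-D3(BJ)/def2-SVP in the gas phase in the series.

What of the energy change between the two sides? In rising order of the reaction energy in electronic energy between the separate, relaxed molecules of the two sides at ωB97M-V/def2-TZVP//B3LYP-D3(BJ)/def2-SVP in the gas phase: the difluoromethyl member, -11.2 kcal/mol; the 1,3-dioxolan-2-yl member, -8.2 kcal/mol; the acetoxymethyl member, -5.8 kcal/mol; the oxazol-2-yl member, -4.6 kcal/mol. Does the reaction energy go along with the barrier here? Among the four members, in five of the six pairs that differ in both, the lower barrier in electronic energy above the separated molecules at ωB97M-V/def2-TZVP//B3LYP-D3(BJ)/def2-SVP in the gas phase goes with the lower reaction energy between the separate, relaxed molecules of the two sides, in the other one with the higher.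

Now the transition states, and the distances across the two new bonds. What stands at C3-O7? In rising order of the length of C3-O7 at the transition state: the oxazol-2-yl member, 1.96 Å; the 1,3-dioxolan-2-yl member, 2.05 Å, and the acetoxymethyl member, 2.05 Å, and the difluoromethyl member, 2.07 Å, about the same. Alongside these stand C8-C2 measuring 1.86 Å at the transition state of the difluoromethyl member and C8-C2 measuring 1.86 Å at the transition state of the acetoxymethyl member. The two members with a ring on C2 have C8-C2 measuring 1.85 Å at the transition state of the 1,3-dioxolan-2-yl member and C8-C2 measuring 1.89 Å at the transition state of the oxazol-2-yl member.

Distances alone give no measure of bonding, so how far has each bond changed? Here bond orders are Wiberg bond orders in the IAO basis, at B3LYP-D3(BJ)/def2-SVP. The transition state is central in all four members. In numbers, on average the two forming bonds stand at 50% of their change in bond order at the transition state of the difluoromethyl member, and on average the two forming bonds stand at 51% of their change in bond order at the transition state of the acetoxymethyl member. Likewise on average the two forming bonds stand at 51% of their change in bond order at the transition state of the 1,3-dioxolan-2-yl member, and on average the two forming bonds stand at 54% of their change in bond order at the transition state of the oxazol-2-yl member.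

How evenly do the two bonds change? In rising order of the synchronicity at the transition state: the difluoromethyl member, 0.74, and the 1,3-dioxolan-2-yl member, 0.75, and the acetoxymethyl member, 0.75, about the same; the oxazol-2-yl member, 0.84.

One last check concerns the difluoromethyl, acetoxymethyl and 1,3-dioxolan-2-yl members: how do their two new bonds compare? At the transition state of the difluoromethyl member, C3-O7 is less advanced than C8-C2, and at the transition state of the acetoxymethyl member, C3-O7 is less advanced than C8-C2. Likewise, at the transition state of the 1,3-dioxolan-2-yl member, C3-O7 is less advanced than C8-C2.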